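At the reactant end of the path two separate molecules lie side by side, `C=CC[N+:8](=[CH2:7])[O-:5]` and `[CH2:6]=[CH2:9]`, and every bond is still as drawn. In the molecule that holds nitrogen, N8 carries a formal positive charge, a double bond to the methylene carbon C7, a single bond to the negatively charged O5, and an allyl group that has no part in the bond changes. The other molecule is ethene, with its two methylene carbons C6 and C9 joined by a double bond. The product is `C=CC[N:8]1[CH2:7][CH2:6][CH2:9][O:5]1`, a saturated ring of five atoms made of N8, C7, C6, C9 and O5, with the allyl group still on nitrogen and the formal charges gone. Reading the two sides against each other gives the list of changes. C7-C6 forms and O5-C9 forms. C7-N8 drops to a single bond, and C6-C9 drops to a single bond. At the transition state the reacting atoms form a ring of five atoms. Several things remain open. Does the path pass through one stage or through several? Where on it does the transition state lie? How far apart do the ends of the two new bonds stand at each point, and how high is the barrier?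

Two conventions come before any number. For the bonds, by bond order is meant the Wiberg bond order in the IAO basis. For the energies, barriers are counted from the complex of the two partners; unless something else is named they are given in electronic energy, in the gas phase, at B3LYP-D3(BJ)/def2-SVP. As to the form of the path, the path has a single stage.

The place to look near the start of the path is the pair of gaps that have to close, from C7 to C6 and from O5 to C9: at 2% of the stretch of the path in which the bonds change the electronic energy at B3LYP-D3(BJ)/def2-SVP in the gas phase is 2.8 kcal/mol above the complex of the two partners, with C7-C6 at 2.83 Å (bond order 0.05), O5-C9 at 2.62 Å (0.06).

Next comes the top of the profile, where the question is how much of each new bond is present. On its location, the transition state comes at 50% of the stretch of the path in which the bonds change, and judged by how far the bond changes have come, the transition state is early. There, at 50% of the stretch of the path in which the bonds change the electronic energy at B3LYP-D3(BJ)/def2-SVP in the gas phase is 11.7 kcal/mol above the complex of the two partners, with C7-C6 at 2.17 Å (bond order 0.40), O5-C9 at 2.16 Å (0.34). The progress of each new bond along the path is given separately: C7-C6 is half changed at 56% of the stretch of the path in which the bonds change, and O5-C9 is half changed at 61% of that stretch. The height of the saddle point comes out as an 11.7 kcal/mol barrier in electronic energy above the complex of the two partners at B3LYP-D3(BJ)/def2-SVP in the gas phase. A single-point energy on the same geometries yields a 14.7 kcal/mol barrier in electronic energy above the complex of the two partners at ωB97M-V/def2-TZVP//B3LYP-D3(BJ)/def2-SVP in the gas phase.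

What remains is the product end of the path, where the same two contacts are to be read as ring bonds of the new heterocycle: at 97% of the stretch of the path in which the bonds change the electronic energy at B3LYP-D3(BJ)/def2-SVP in the gas phase is 20.2 kcal/mol below the complex of the two partners, with C7-C6 at 1.60 Å (bond order 0.95), O5-C9 at 1.63 Å (0.86).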